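The methoxy member: `C=CC[N+:2](=[CH2:3])[O-:9].CO[C:1]#[CH:7]>>C=CC[N:2]1[CH2:3][C:1](OC)=[CH:7][O:9]1`

The methyl member: `C=CC[N+:2](=[CH2:3])[O-:9].C[C:1]#[CH:7]>>C=CC[N:2]1[CH2:3][C:1](C)=[CH:7][O:9]1`

The two reactions shown share their class: either one, taken from left to right as drawn, is a 1,3-dipolar cycloaddition of a nitrone to an alkyne.

One group is swapped between these two structures: the methoxy member carries a methoxy group on C1 of the alkyne, the methyl member a methyl group on that carbon. On the left-hand side of each reaction stand two molecules. One is the nitrone shared by both members, with a positively charged nitrogen N2 that holds an allyl group, a methylene end C3 and the negatively charged oxygen O9. The other is a terminal alkyne, its triple bond running between C1 and C7, with hydrogen on C7. On the right-hand side of each stands one molecule, a five-membered ring of N2, C3, C1, C7 and O9, with both formal charges gone. For both members the ring has two new bonds, C3-C1 and O9-C7. The C3-N2 double bond drops to a single bond, and C1-C7, a triple bond on the left-hand side, is a double bond on the right-hand side. The changed group sits directly on C1 on both sides: on an alkyne carbon on the left-hand side, on a ring carbon on the right-hand side. C1 is itself an atom whose bonds change.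

Which member has the lower, that is the more negative, reaction energy is said only for differences above 1.0 kcal/mol; the level B3LYP-D3(BJ)/def2-SVP and electronic energy are common to the four reaction energies; a reaction energy is, for both members, the difference between the separate, relaxed molecules of the two sides, left-hand side subtracted from right-hand side; the structures of reactants and products were optimised once, in the gas phase, and both media use them. Taken in the gas phase, the reaction energy is -54.6 kcal/mol in the methoxy member's case and -49.0 kcal/mol in the methyl member's: the methoxy member is lower in reaction energy by 5.6 kcal/mol. In a conductor-like polarizable continuum model of toluene the reaction energy of the methoxy member is -52.0 kcal/mol and that of the methyl member -46.2 kcal/mol, so that the methoxy member lies 5.8 kcal/mol lower. On paper, the methyl member's reaction forwards and the methoxy member's backwards add up to an exchange, whose energy is the methyl member's reaction energy less the methoxy member's. The shifts from the gas phase to the conductor-like model of toluene are +2.6 kcal/mol (the methoxy member) and +2.8 kcal/mol (the methyl member); the difference was +5.6 kcal/mol and becomes +5.8 kcal/mol: a change of 0.2 kcal/mol. The count for this class covers 301 pairs built from 307 reactions: a pair's difference changes by a median of 0.2 kcal/mol, against 2.9 kcal/mol for a reaction energy alone, both as sizes; in eight pairs out of ten the change is 0.5 kcal/mol or less; of 193 pairs with a lower member in the gas phase, that member is still the lower in the conductor-like model of toluene in 183, the other one in none, and the call is too close in 10; this pair was itself counted. Looking ahead to the next pair of this class, take the difference as it stands in the gas phase and use that value in the conductor-like model of toluene: eight pairs out of ten stay within 0.5 kcal/mol; of the 193 ranked pairs the ranking survives in 183; single reaction energies are shifted at least twice as much, 2.9 kcal/mol against 0.2 kcal/mol in the median; the counts compare one setting with the other and give no verdict on the continuum model. Carried over unchanged, this pair's difference would be off by 0.2 kcal/mol, within the 0.5 kcal/mol allowed; and the methoxy member keeps the lower reaction energy from the gas phase to the conductor-like model of toluene.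

How often such an estimate holds was counted on some computed cases of the class; for further cases it may hold less often.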